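`C/[C:5](O)=[C:4](\O)[C:2](=O)[N:9](C)O`

Question: how does the nitrogen N9 of `C/[C:5](O)=[C:4](\O)[C:2](=O)[N:9](C)O` close onto C5 to give `C[C@]1(O)C(O)=C([O-])[N@@+]1(C)O`, where on the path does the transition state lie, and what does the climb cost?

Read the drawn structures to begin with. N9 carries a methyl group and a hydroxyl group and is bonded to the carbonyl carbon C2. C2 is joined to C4, which bears a hydroxyl group, and C4 is doubly bonded to C5, which bears a hydroxyl group and a methyl group. With labels the step is `C/[C:5](O)=[C:4](\O)[C:2](=O)[N:9](C)O>>C[C@:5]1(O)[C:4](O)=[C:2]([O-])[N@@+:9]1(C)O`. The one new bond is N9-C5, which forms and closes a ring of four atoms: N9, C5, C4 and C2. In the product as drawn N9 has four substituents and a positive formal charge, and the oxygen on C2 has a negative one. C4-C5 drops to a single bond, as does the bond between C2 and its oxygen, and C2-C4 rises to a double bond.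

From the structures alone the forecaster expected a hard closure. The forecaster reasoned that the lone pair on N9 is shared with the carbonyl group and is further drained by the hydroxyl group, so that N9 should be a weak nucleophile. It reasoned that C5, with its hydroxyl and methyl groups, should be an unwilling partner for attack. The forecaster thought that the small ring with a double bond in it and the separated charges without any surrounding medium would add to the cost. The forecaster argued that the product would lie high above the reactant, so that the transition state should be late and look like the product. Only one bond forms, and the forecaster expected the shifts in the neighbouring bonds to be coupled to it, so that the path would run in one stage.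

Now follow the path. Two conventions come in here: unless something else is named, an energy here is an electronic energy at B3LYP-D3(BJ)/def2-SVP in the gas phase, and a barrier is counted from the minimum at the reactant end of the path, and by bond order is meant the Wiberg bond order in the IAO basis.

Look at the distance between N9 and C5 where the bond changes set in: at 1% of the stretch of the path in which the bonds change the electronic energy at B3LYP-D3(BJ)/def2-SVP in the gas phase is 38.4 kcal/mol above the minimum at the reactant end of the path, with N9-C5 at 2.45 Å (bond order 0.06). The next thing to look at is the same pair of atoms close to the top of the profile: at 49% of that stretch the energy is 49.5 kcal/mol, with N9-C5 at 2.08 Å (bond order 0.36).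

Where does the transition state lie? The calculation finds that the transition state comes at 53% of the stretch of the path in which the bonds change. On its position: the blind forecast that the transition state would be late does not hold: judged by how far the bond changes have come, the transition state is central. On the shape of the path: the forecast that the path would run in one stage holds: the path runs in one stage.

How high is the top? The calculation gives a 49.6 kcal/mol barrier in electronic energy above the minimum at the reactant end of the path at B3LYP-D3(BJ)/def2-SVP in the gas phase. Energies on the same geometries give a 48.0 kcal/mol barrier in electronic energy above the minimum at the reactant end of the path at ωB97M-V/def2-TZVP//B3LYP-D3(BJ)/def2-SVP in the gas phase. On the height: the blind forecast of 42.0 kcal/mol for the barrier in electronic energy above the minimum at the reactant end of the path at B3LYP-D3(BJ)/def2-SVP in the gas phase came out 7.6 kcal/mol too low.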